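I start from what the forecaster could see. It had the drawn reactant `C/[C:8](=[N:6]/O)O[CH2:2][CH:7]([CH3:9])O`, the two drawn products `C=CO` and `CC1(NO)CO1`, the list of bonds that change, the method and the medium. It had no number, no optimised geometry, no energy.

I read the structures myself. C8 carries a methyl group, the double bond to N6 and an oxygen. That oxygen leads on to C2. C2 is joined to C7, which bears a hydroxyl group and the methyl carbon C9. H9 sits on C9. Now the changes. C7-C2 breaks. C9-H9 breaks. C2-C8 forms, and with the oxygen already bridging these two carbons a three-membered ring closes. N6-H9 forms. C7-C9 rises to a double bond and C8-N6 drops to a single bond. At the transition state the reacting atoms form a ring of six atoms. Good. That is the frame.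

Now the forecast. The forecaster reasoned that the hydrogen comes off an unactivated methyl carbon. It reasoned that the bond to be cut is a strong saturated carbon-carbon bond. It thought that building a small ring at a carbon which gives up its double bond to nitrogen would cost further energy. The forecaster judged the cyclic arrangement awkward as well. It therefore expected a very high barrier, of the order of a homolytic cleavage of a carbon-carbon bond. The forecaster assumed the products to lie above the reactant, and it concluded that the transition state should be late. It expected C7-C2 to be well stretched there. It expected the hydrogen to be past the midpoint of its transfer to nitrogen.

On to the calculation. I take the geometry of the saddle point before anything else. I begin with the carbon-carbon bond that has to go. The optimised structures have C7-C2 at 1.53 Å at the reactant end of the path and C7-C2 at 2.36 Å at the transition state. On that stretch, the forecast of 2.12 Å for C7-C2 was 0.24 Å too short.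

Next the hydrogen. I want both of its contacts. On the carbon side I find C9-H9 at 1.10 Å at the reactant end of the path and C9-H9 at 1.21 Å at the transition state. On the nitrogen side the saddle point shows N6-H9 at 1.55 Å, against N6-H9 at 1.02 Å at the product end of the path. The blind forecast of 1.34 Å for N6-H9 at the transition state was 0.21 Å too short.

The ring-closing bond remains. The computed geometry has C2-C8 at 1.70 Å and C2-C8 at 1.47 Å at the product end of the path.

Lengths are one measure. I also want to know how far each bond has come. A convention is needed: by bond order is meant the Wiberg bond order in the IAO basis, by charge the IAO charge, at B3LYP-D3(BJ)/def2-SVP. For the two carbon-carbon bonds, C7-C2 has covered 71% of the way to its product bond order at the transition state, and C2-C8 has covered 62% of the way to its product bond order. For the two bonds to hydrogen, C9-H9 has covered 32% of the way to its product bond order, and N6-H9 has covered 28% of the way to its product bond order. I pair the heavy atoms with the hydrogen: C7-C2 is further along than C9-H9 at the transition state, and at the transition state, N6-H9 is less advanced than C2-C8. As for the sequence, along the path C7-C2 changes before N6-H9. Still, along the path the bonds change in one stage.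

Where does that put the saddle point between its two ends? I take the mean: on average the four forming and breaking bonds stand at 48% of their change in bond order at the transition state. On its position, the blind forecast that the transition state would be late does not hold: the transition state is central.

Now the energies. The convention comes in here: what follows is electronic energy at ωB97M-V/def2-TZVP on geometries from B3LYP-D3(BJ)/def2-SVP in the gas phase wherever nothing else is named, with each barrier counted from the minimum at the reactant end of the path. The two ends are separated by a reaction energy of 36.6 kcal/mol in electronic energy between the minima at the two ends of the path at ωB97M-V/def2-TZVP//B3LYP-D3(BJ)/def2-SVP in the gas phase. How high is the climb? The calculation finds a barrier of 95.0 kcal/mol in electronic energy above the minimum at the reactant end of the path at ωB97M-V/def2-TZVP//B3LYP-D3(BJ)/def2-SVP in the gas phase. For that height, the blind forecast of 96.0 kcal/mol for the barrier in electronic energy above the minimum at the reactant end of the path at ωB97M-V/def2-TZVP//B3LYP-D3(BJ)/def2-SVP in the gas phase was 1.0 kcal/mol too high, which counts as a hit.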